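`CC(=O)[O:7][C@:6]1(C)[N:3]=[N:8]1`

What becomes of the bonds C6-N3 and C6-N8 in `CC(=O)[O:7][C@:6]1(C)[N:3]=[N:8]1>>CC(=O)[O:7][C:6]C.[N:3]#[N:8]`, and what stands on each side of the step? As drawn, from left to right, this step is a loss of dinitrogen from a diazirine to a carbene. C6-N3 and C6-N8 break in the same step, and no bond forms between atoms that are unbonded in the reactant. On the left stands `CC(=O)[O:7][C:6]1(C)[N:3]=[N:8]1`, a three-membered ring of C6, N3 and N8 with a double bond between the two nitrogen atoms. C6 is the only carbon atom of that ring, and beyond its two ring bonds it bears a methyl group and, through O7, an acetate group. On the right stand two molecules. One is the carbene `C[C:6][O:7]C(C)=O`, an open chain in which C6 has two bonds where the reactant gives it four, and no formal charge. The other is dinitrogen, `[N:3]#[N:8]`, which holds N3 and N8 and no other atom; N3-N8 rises to a triple bond. No atom on either side carries a formal charge. Both reaction energies are taken between the separate, relaxed molecules of the two sides, the reactant side's energy being taken off the product side's; in this class one molecule becomes two; a single level serves throughout, B3LYP-D3(BJ)/def2-SVP in the gas phase, for geometries and harmonic frequencies too. This step has an electronic reaction energy of 14.3 kcal/mol; with zero-point energy it stands at 9.9 kcal/mol: a correction of -4.4 kcal/mol. Splitting one molecule into two turns some vibrations into free motion; each vibration holds zero-point energy even at absolute zero, and the product side carries less of that energy. Whatever the class, over 8,144 computed steps in which one molecule becomes two, the largest with 24 non-hydrogen atoms, the median correction is -3.8 kcal/mol, four in five from -5.0 kcal/mol to -2.4 kcal/mol; a step of an unknown class can go by this: take 3.8 kcal/mol off its electronic reaction energy, give or take 1.4 kcal/mol. For the 107 steps counted in this class alone the correction has a median of -4.1 kcal/mol and spans -4.4 kcal/mol to -3.2 kcal/mol in four cases of five; this step's own correction lies at the lower end of that range. On a further step of the class the estimate of the reaction energy with zero-point energy is its electronic reaction energy less 4.1 kcal/mol, give or take 0.9 kcal/mol, as far as that range reaches from the median; the margins told here describe the correction's spread, not the reaction energy's accuracy. The coarser rule, worked on this step, gives 10.5 kcal/mol where the calculation has 9.9 kcal/mol: 0.6 kcal/mol apart, inside the coarser rule's margin of 1.4 kcal/mol. By the class's median, 14.3 kcal/mol less 4.1 kcal/mol, the estimate for this step is 10.2 kcal/mol: a gap of 0.3 kcal/mol to the computed 9.9 kcal/mol, inside the class's margin of 0.9 kcal/mol; on this step the class's rule is the closer of the two.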